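In `C[C@@H:6]([CH3:1])[Se@@:8](c1ccc([N+](=O)[O-])cc1)=[O:5]>>C[CH:6]=[CH2:1].O=[N+]([O-])c1ccc([Se:8][OH:5])cc1`, the bond H1-O5 has to form, and the bonds H1-C1 and C6-Se8 have to break. The step drawn here, read from left to right, is a selenoxide syn elimination. C6 carries C1, a further methyl group and the selenium atom Se8, and Se8 also bears O5 and a benzene ring with a nitro group in the para position. H1 moves from the methyl carbon C1 to O5, Se8-O5 drops to a single bond, and C1-C6 rises to a double bond. One molecule gives two: `C=CC` and `O=[N+]([O-])c1ccc([Se]O)cc1`.

How high is the barrier to this change? One saddle point can be quoted as several numbers, all correct. Which kind of energy is meant, and from which point on the path does the count begin? This discussion starts from one convention: the level is ωB97M-V/def2-TZVP//B3LYP-D3(BJ)/def2-SVP in the gas phase and the energies are given in electronic energy, unless something else is named; a barrier is counted from the reactant at its lowest located minimum. The calculation arrives at a barrier of 25.1 kcal/mol in electronic energy above the reactant at its lowest located minimum at ωB97M-V/def2-TZVP//B3LYP-D3(BJ)/def2-SVP in the gas phase. This is the bare electronic figure, and the next question is what each further term does to it.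

Zero-point energy comes in next. With it, the saddle point stands at a barrier of 21.9 kcal/mol in electronic energy with zero-point energy above the reactant at its lowest located minimum at ωB97M-V/def2-TZVP//B3LYP-D3(BJ)/def2-SVP in the gas phase. For the shift itself, going from electronic energy to electronic energy with zero-point energy at B3LYP-D3(BJ)/def2-SVP in the gas phase lowers the barrier, counted from the reactant at its lowest located minimum, by 3.2 kcal/mol. The enthalpy of activation is the enthalpy of the transition state minus the enthalpy of the reactant. The step carries a barrier of 21.6 kcal/mol in enthalpy above the reactant at its lowest located minimum at ωB97M-V/def2-TZVP//B3LYP-D3(BJ)/def2-SVP in the gas phase. On the same path, going from electronic energy to enthalpy at B3LYP-D3(BJ)/def2-SVP in the gas phase lowers the barrier, counted from the reactant at its lowest located minimum, by 3.5 kcal/mol.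

Free energy is the next kind in line. The step requires a barrier of 21.9 kcal/mol in free energy (harmonic, 1 atm) above the reactant at its lowest located minimum at ωB97M-V/def2-TZVP//B3LYP-D3(BJ)/def2-SVP in the gas phase. For the shift, going from electronic energy to free energy (harmonic, 1 atm) at B3LYP-D3(BJ)/def2-SVP in the gas phase lowers the barrier, counted from the reactant at its lowest located minimum, by 3.2 kcal/mol. What does the treatment of the low modes do? Their treatment after Grimme brings a barrier of 22.0 kcal/mol in free energy (low modes after Grimme, 1 atm) above the reactant at its lowest located minimum at ωB97M-V/def2-TZVP//B3LYP-D3(BJ)/def2-SVP in the gas phase. And the standard state? For the harmonic treatment, the other standard state brings a barrier of 21.9 kcal/mol in free energy (harmonic, 1 M) above the reactant at its lowest located minimum at ωB97M-V/def2-TZVP//B3LYP-D3(BJ)/def2-SVP in the gas phase. For the low modes after Grimme, it brings a barrier of 22.0 kcal/mol in free energy (low modes after Grimme, 1 M) above the reactant at its lowest located minimum at ωB97M-V/def2-TZVP//B3LYP-D3(BJ)/def2-SVP in the gas phase.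

From where is all this counted? The reactant here is one molecule, and the path itself has a minimum at its reactant end, a starting point of its own. Counted from there, the calculation shows a barrier of 25.1 kcal/mol in electronic energy above the minimum at the reactant end of the path at ωB97M-V/def2-TZVP//B3LYP-D3(BJ)/def2-SVP in the gas phase.

Where does the step lead? The path closes with a -6.0 kcal/mol reaction energy in electronic energy between the minima at the two ends of the path at B3LYP-D3(BJ)/def2-SVP in the gas phase. The reaction has a -3.2 kcal/mol reaction energy in electronic energy between the minima at the two ends of the path at ωB97M-V/def2-TZVP//B3LYP-D3(BJ)/def2-SVP in the gas phase.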